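How far does the barrier of `C[C:9](C#N)=[N+:3]=[N-:1].C[C:6](C)=[S:5]>>C[C@@:9]1(C#N)[N:3]=[N:1][C:6](C)(C)[S:5]1` differ from level to level of theory while the geometries stay as they are?

Two bonds form, C9-S5 and N1-C6. The drawing shows no bond that breaks outright. C9-N3 drops to a single bond. S5-C6 drops to a single bond. C9 carries a methyl group and a cyano group, and C6 carries two methyl groups. The drawn product holds a ring of five atoms: C9, N3, N1, C6 and S5.

As drawn, from left to right, this step is a 1,3-dipolar cycloaddition of a diazo compound to a thiocarbonyl group.

At the saddle point the reacting atoms form a ring of five atoms. That saddle point and the minima on both sides were optimised at B3LYP-D3(BJ)/def2-SVP in the gas phase, and each other level is a single point on those geometries. What does each change of level do to the barrier? How high is the barrier at each level? What does the reaction energy come to? Unless the sentence names something else, read every energy as electronic energy at B3LYP-D3(BJ)/def2-SVP in the gas phase and every barrier as measured from the separated molecules.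

Take the basis set first: going from B3LYP-D3(BJ)/def2-SVP to B3LYP-D3(BJ)/6-31G(d)//B3LYP-D3(BJ)/def2-SVP, in electronic energy in the gas phase, moves the barrier, counted from the separated molecules, by 0.1 kcal/mol: the two values count as about the same. Staying with that basis set, going from B3LYP-D3(BJ)/def2-SVP to B3LYP/6-31G(d)//B3LYP-D3(BJ)/def2-SVP, in electronic energy in the gas phase, raises the barrier, counted from the separated molecules, by 8.1 kcal/mol. Now the basis set of the optimisation returns with another functional, and going from B3LYP-D3(BJ)/def2-SVP to PBE0-D3(BJ)/def2-SVP//B3LYP-D3(BJ)/def2-SVP, in electronic energy in the gas phase, moves the barrier, counted from the separated molecules, by 0.7 kcal/mol: the two values count as about the same. On that same basis set, a third functional gives this result: going from B3LYP-D3(BJ)/def2-SVP to ωB97X-D/def2-SVP//B3LYP-D3(BJ)/def2-SVP, in electronic energy in the gas phase, raises the barrier, counted from the separated molecules, by 4.3 kcal/mol. The remaining level changes functional and basis set at once, and going from B3LYP-D3(BJ)/def2-SVP to M06-2X/def2-TZVP//B3LYP-D3(BJ)/def2-SVP, in electronic energy in the gas phase, raises the barrier, counted from the separated molecules, by 5.1 kcal/mol.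

Now the barriers themselves, in that order. The geometry's own level gives the step a barrier of 4.3 kcal/mol in electronic energy above the separated molecules at B3LYP-D3(BJ)/def2-SVP in the gas phase. With the basis set changed, the step has a barrier of 4.2 kcal/mol in electronic energy above the separated molecules at B3LYP-D3(BJ)/6-31G(d)//B3LYP-D3(BJ)/def2-SVP in the gas phase. The next level returns a barrier of 12.4 kcal/mol in electronic energy above the separated molecules at B3LYP/6-31G(d)//B3LYP-D3(BJ)/def2-SVP in the gas phase. For the second functional, the calculation arrives at a barrier of 3.6 kcal/mol in electronic energy above the separated molecules at PBE0-D3(BJ)/def2-SVP//B3LYP-D3(BJ)/def2-SVP in the gas phase. The third functional comes out with a barrier of 8.6 kcal/mol in electronic energy above the separated molecules at ωB97X-D/def2-SVP//B3LYP-D3(BJ)/def2-SVP in the gas phase. The remaining level assigns the step a barrier of 9.4 kcal/mol in electronic energy above the separated molecules at M06-2X/def2-TZVP//B3LYP-D3(BJ)/def2-SVP in the gas phase.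

The reaction energies take the same order, with the ring product `CC1(C)N=N[C@@](C)(C#N)S1` set against `CC(C#N)=[N+]=[N-]` and `CC(C)=S`. The geometry's own level gives a reaction energy that comes to -26.1 kcal/mol in electronic energy between the separate, relaxed molecules of the two sides at B3LYP-D3(BJ)/def2-SVP in the gas phase. With the basis set changed, the step has a reaction energy that comes to -28.1 kcal/mol in electronic energy between the separate, relaxed molecules of the two sides at B3LYP-D3(BJ)/6-31G(d)//B3LYP-D3(BJ)/def2-SVP in the gas phase. The next level returns a reaction energy that comes to -19.6 kcal/mol in electronic energy between the separate, relaxed molecules of the two sides at B3LYP/6-31G(d)//B3LYP-D3(BJ)/def2-SVP in the gas phase. For the second functional, the result is a reaction energy that comes to -32.9 kcal/mol in electronic energy between the separate, relaxed molecules of the two sides at PBE0-D3(BJ)/def2-SVP//B3LYP-D3(BJ)/def2-SVP in the gas phase. The third functional comes out with a reaction energy that comes to -30.4 kcal/mol in electronic energy between the separate, relaxed molecules of the two sides at ωB97X-D/def2-SVP//B3LYP-D3(BJ)/def2-SVP in the gas phase. The remaining level assigns the step a reaction energy that comes to -29.2 kcal/mol in electronic energy between the separate, relaxed molecules of the two sides at M06-2X/def2-TZVP//B3LYP-D3(BJ)/def2-SVP in the gas phase.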